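When the diene `CC1=CCC=C1` meets `C=C(Br)C=O`, how high is the barrier on each of the four ring-forming paths open to the pair, and which new bond has come further at each transition state?

Begin with the atoms. The diene, labelled `C[C:1]1=[CH:2]C[CH:8]=[CH:9]1`, is a five-membered ring: C1 carries the methyl group and is double-bonded to C2, C8 is double-bonded to C9, C9 is joined to C1, and a ring methylene links C2 to C8. The other molecule, labelled `O=C[C:4](Br)=[CH2:6]`, has a double bond between C4, which carries the bromine and the formyl group, and C6, a methylene end.

C2 and C8 are the two carbons of the diene that bond to this alkene, and C4 and C6 can meet them in two ways. On the meta paths, C2-C4 and C8-C6 form, as in `C[C:1]1=[CH:2]C[CH:8]=[CH:9]1.O=C[C:4](Br)=[CH2:6]>>C[C:1]1=[CH:9][C@@H:8]2C[C@H:2]1[C@@:4](Br)(C=O)[CH2:6]2`. On the para paths, C2-C6 and C8-C4 form, as in `C[C:1]1=[CH:2]C[CH:8]=[CH:9]1.O=C[C:4](Br)=[CH2:6]>>C[C:1]1=[CH:9][C@@H:8]2C[C@H:2]1[CH2:6][C@:4]2(Br)C=O`. In each case C1-C9 rises to a double bond, and C2-C1, C9-C8 and the C4-C6 bond each drop to a single bond.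

Each pairing then goes by two names with the same bonds, endo and exo, and the products are drawn as `CC1=C[C@@H]2C[C@H]1[C@@](Br)(C=O)C2` for exo meta, `CC1=C[C@H]2C[C@@H]1[C@@](Br)(C=O)C2` for endo meta, `CC1=C[C@@H]2C[C@H]1C[C@]2(Br)C=O` for endo para and `CC1=C[C@@H]2C[C@H]1C[C@@]2(Br)C=O` for exo para. At all four transition states the reacting atoms form a ring of six atoms, and the formyl group is s-cis to the reacting C4-C6 double bond. How far has each new bond come? How high does each barrier stand? Does the choice between meta and para, or the choice between endo and exo, separate the paths?

The measure of a bond's progress is its bond order, and the bond orders are of Wiberg's kind, in the IAO basis, at B3LYP-D3(BJ)/def2-SVP. For the heights, barriers are counted from the separated molecules; unless something else is named they are given in electronic energy, in the gas phase, at ωB97M-V/def2-TZVP//B3LYP-D3(BJ)/def2-SVP.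

Take the exo meta path. C2-C4 has covered 16% of the way to its product bond order at the transition state of the exo meta path, and C8-C6 has covered 50% of the way to its product bond order. On average the two forming bonds stand at 33% of their change in bond order, with a synchronicity of 0.49 at the transition state of the exo meta path. The optimised saddle point shows a barrier on the exo meta path of 10.5 kcal/mol in electronic energy above the separated molecules at ωB97M-V/def2-TZVP//B3LYP-D3(BJ)/def2-SVP in the gas phase.

The endo meta path forms the same two bonds. C2-C4 has covered 13% of the way to its product bond order at the transition state of the endo meta path, and C8-C6 has covered 51% of the way to its product bond order. On average the two forming bonds stand at 32% of their change in bond order, with a synchronicity of 0.41 at the transition state of the endo meta path. Its saddle point has a barrier on the endo meta path of 10.1 kcal/mol in electronic energy above the separated molecules at ωB97M-V/def2-TZVP//B3LYP-D3(BJ)/def2-SVP in the gas phase.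

The endo para path pairs the atoms the other way. C2-C6 has covered 49% of the way to its product bond order at the transition state of the endo para path, and C8-C4 has covered 13% of the way to its product bond order. On average the two forming bonds stand at 31% of their change in bond order, with a synchronicity of 0.42 at the transition state of the endo para path. For this path the calculation finds a barrier on the endo para path of 8.7 kcal/mol in electronic energy above the separated molecules at ωB97M-V/def2-TZVP//B3LYP-D3(BJ)/def2-SVP in the gas phase.

The exo para path forms C2-C6 and C8-C4 as well. C2-C6 has covered 49% of the way to its product bond order at the transition state of the exo para path, and C8-C4 has covered 14% of the way to its product bond order. On average the two forming bonds stand at 32% of their change in bond order, with a synchronicity of 0.46 at the transition state of the exo para path. Its saddle point comes to a barrier on the exo para path of 9.4 kcal/mol in electronic energy above the separated molecules at ωB97M-V/def2-TZVP//B3LYP-D3(BJ)/def2-SVP in the gas phase.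

How do the two para paths stand against each other? The barrier in electronic energy above the separated molecules at ωB97M-V/def2-TZVP//B3LYP-D3(BJ)/def2-SVP in the gas phase of the exo para path and that of the endo para path lie 0.7 kcal/mol apart, which counts as about the same. The endo para path and the exo para path lie too close to name a winner. For the meta pair, the barrier in electronic energy above the separated molecules at ωB97M-V/def2-TZVP//B3LYP-D3(BJ)/def2-SVP in the gas phase on the exo meta path, 10.5 kcal/mol, and that on the endo meta path, 10.1 kcal/mol, are about the same. Across the fork between meta and para, with exo on both sides, the barrier in electronic energy above the separated molecules at ωB97M-V/def2-TZVP//B3LYP-D3(BJ)/def2-SVP in the gas phase on the exo meta path, 10.5 kcal/mol, is higher than that on the exo para path, 9.4 kcal/mol. With endo on both sides, going from the endo para path to the endo meta path raises the barrier in electronic energy above the separated molecules at ωB97M-V/def2-TZVP//B3LYP-D3(BJ)/def2-SVP in the gas phase by 1.4 kcal/mol, from 8.7 kcal/mol to 10.1 kcal/mol. The series as a whole shows a range of 1.8 kcal/mol between the lowest and the highest value of the barrier in electronic energy above the separated molecules at ωB97M-V/def2-TZVP//B3LYP-D3(BJ)/def2-SVP in the gas phase in the series.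

Which end of the alkene, C4 or C6, sits in the bond that has come further on each path? On the meta side, C8-C6 is further along than C2-C4 at the transition state of the exo meta path, and C8-C6 is further along than C2-C4 at the transition state of the endo meta path. At the transition state of the endo para path, C2-C6 is further along than C8-C4, and C2-C6 is further along than C8-C4 at the transition state of the exo para path.

How far along its path does each saddle point stand? The transition state is early in all four paths.

The products remain. In rising order of the reaction energy in electronic energy between the separate, relaxed molecules of the two sides at ωB97M-V/def2-TZVP//B3LYP-D3(BJ)/def2-SVP in the gas phase: the endo para path, -33.4 kcal/mol, and the exo para path, -33.0 kcal/mol, and the endo meta path, -32.8 kcal/mol, and the exo meta path, -32.7 kcal/mol, about the same.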